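`C/[N:7]=[N+:3](\C)[N-:8]C(=O)C(F)(F)F.C1CC1[CH:2]=[CH2:6]`

Bonds to make, by label: N7-C6 and N8-C2, both new in `C/[N:7]=[N+:3](\C)[N-:8]C(=O)C(F)(F)F.C1CC1[CH:2]=[CH2:6]>>C[N:7]1[N:3](C)[N:8](C(=O)C(F)(F)F)[C@H:2](C2CC2)[CH2:6]1`. Bonds to break outright: none, as drawn. As drawn, from left to right, this step is a 1,3-dipolar cycloaddition of an azimine to an alkene.

Left side, the azimine `C/[N:7]=[N+:3](\C)[N-:8]C(=O)C(F)(F)F`: a chain of three nitrogens, N7, N3 and N8. N7 is the end tied to N3 by the double bond, and it carries a methyl group. N3, the middle atom, has the second methyl group and the formal positive charge. N8, the other end, has the formal negative charge and carries a trifluoroacetyl group through its carbonyl carbon. The partner is the alkene `C1CC1[CH:2]=[CH2:6]`, vinylcyclopropane: C6 is the terminal methylene end, and C2 is the alkene carbon bearing one hydrogen and the cyclopropyl group.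

Right side, one molecule, `C[N:7]1[N:3](C)[N:8](C(=O)C(F)(F)F)[C@H:2](C2CC2)[CH2:6]1`: a saturated five-membered ring running N7, N3, N8, C2, C6 and back to N7. N7-N3 drops to a single bond. C6-C2 drops to a single bond. Neither formal charge remains in the product. Note the orientation as drawn: the cyclopropyl-bearing carbon is attached to the nitrogen with the trifluoroacetyl group, and the methylene end is attached to the methyl-bearing end of the old nitrogen chain. C2 now has four different substituents, namely hydrogen, the cyclopropyl group, N8 and C6, and the product is drawn with one defined configuration at that carbon.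

All energies are electronic energies in the gas phase; a reaction energy is the difference between the separate, relaxed molecules of the two sides; the geometries come from B3LYP-D3(BJ)/def2-SVP and stay the same at both levels. At B3LYP/def2-SVP this step's reaction energy is -35.5 kcal/mol; at B3LYP-D3(BJ)/def2-SVP it is -45.8 kcal/mol: a shift of -10.3 kcal/mol. Over 232 counted steps of this class, the shift has its median at -9.4 kcal/mol; -10.9 kcal/mol to -7.8 kcal/mol holds eight of ten; this step, one of those counted, lies inside that span. With a further step of this class in hand, take 9.4 kcal/mol off its reaction energy at B3LYP/def2-SVP to estimate the one at B3LYP-D3(BJ)/def2-SVP, give or take 1.6 kcal/mol, that span's farthest reach from its median; such a margin covers the move from one level to the other and says nothing of the error left at the second. For this step the rule yields -35.5 kcal/mol less 9.4 kcal/mol, that is -44.9 kcal/mol; at B3LYP-D3(BJ)/def2-SVP the calculation gives -45.8 kcal/mol; the difference, 0.9 kcal/mol, is inside the margin.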